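`CN(C)C(=O)[C:4]1=[C:1](C(F)(F)F)[CH2:2][O:5][C:3](=O)[CH2:6]1`

Two bonds have to break in this step, C6-C3 and C2-O5, and you can find both in the reaction as drawn: `CN(C)C(=O)[C:4]1=[C:1](C(F)(F)F)[CH2:2][O:5][C:3](=O)[CH2:6]1>>CN(C)C(=O)[C:4]([C:1](C(F)(F)F)=[CH2:2])=[CH2:6].O=[C:3]=[O:5]`. As drawn, from left to right, this step is a retro-hetero-Diels-Alder loss of carbon dioxide from a 3,6-dihydro-2-pyranone to a diene.

Now walk round the ring of the reactant with me. It has six atoms: C4, C1, C2, O5, C3 and C6. C4 carries the dimethylamide group, C1 carries the trifluoromethyl group, and these two carbons share the ring's double bond. C2 and C6 are the two ring methylene carbons, and C3 is the carbonyl carbon of the ester group, with O5 as the ring oxygen on it. Notice where the two breaking bonds sit: they cut the ring into two parts, with C3 and O5 on one side and C6, C4, C1 and C2 on the other.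

The part with C3 and O5 leaves as carbon dioxide, `O=[C:3]=[O:5]`, and O5-C3 rises to a double bond. The four carbons that stay make up the diene `[CH2:6]=[C:4]([C:1](=[CH2:2])C(F)(F)F)C(=O)N(C)C`. There, C6-C4 rises to a double bond, C1-C2 rises to a double bond, and C4-C1 drops to a single bond. The dimethylamide group stays on C4 and the trifluoromethyl group stays on C1. You have one molecule going in and two coming out.

For the numbers that come, energies are given in electronic energy at B3LYP-D3(BJ)/def2-SVP in the gas phase, unless something else is named, and a barrier is counted from the minimum at the reactant end of the path. Also, by bond order is meant the Wiberg bond order in the IAO basis, by charge the IAO charge.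

How long are C6-C3 and C2-O5 near the reactant end of the path? At 1% of the stretch of the path in which the bonds change the electronic energy at B3LYP-D3(BJ)/def2-SVP in the gas phase is 13.1 kcal/mol above the minimum at the reactant end of the path, with C6-C3 at 1.53 Å (bond order 0.93), C2-O5 at 1.57 Å (0.87).

Where does the transition state lie? The transition state lies at 52% of the stretch of the path in which the bonds change. Judged by how far the bond changes have come, the transition state is central. The path runs in one stage.

And how high is that transition state? The climb comes out as a barrier of 43.1 kcal/mol in electronic energy above the minimum at the reactant end of the path at B3LYP-D3(BJ)/def2-SVP in the gas phase. Next to it stands a barrier of 48.9 kcal/mol in electronic energy above the minimum at the reactant end of the path at ωB97M-V/def2-TZVP//B3LYP-D3(BJ)/def2-SVP in the gas phase.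

Now look again at C6-C3 and C2-O5. At 51% of the stretch of the path in which the bonds change the electronic energy at B3LYP-D3(BJ)/def2-SVP in the gas phase is 43.0 kcal/mol above the minimum at the reactant end of the path, with C6-C3 at 1.81 Å (bond order 0.57), C2-O5 at 2.10 Å (0.33).

The point at 51% of that stretch is not the path's end: its energy stands 44.8 kcal/mol above the minimum at the product end of the path. The step as a whole comes out with a reaction energy of -1.8 kcal/mol in electronic energy between the minima at the two ends of the path at B3LYP-D3(BJ)/def2-SVP in the gas phase.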